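What could the forecaster see? The structures, the bonds that change, the level and the medium. No number of the calculation. I put myself in the same seat and read the drawing.

The reactant is `C=N[C:1]1([NH:3]C)[CH2:2][CH:6]1N`. A ring of three carbons: C1, C2, C6. C1 carries the methylamino nitrogen N3 and an imine nitrogen. C6 carries a primary amino group. C2 is a plain methylene. The product is `C=N[C:1](=[CH2:2])[CH:6](N)[NH:3]C`. There the ring is gone. C6-C2 breaks. N3-C1 breaks. C6-N3 forms. C1-C2 rises to a double bond. In the product C6 holds two nitrogens. The four reacting atoms make a ring of four at the saddle point. That much is on the page.

Now the forecaster's reasoning. The forecaster pictured positive character at C6 as C6-C2 stretches, and it reasoned that the amino nitrogen on C6 would take up part of that charge. It thought that C2 would gather negative character, and it expected C1 to absorb that density as the new double bond grows. The forecaster reasoned that N3 would migrate with its lone pair toward C6. It expected these features to ease the cleavage. The forecaster argued that a migration coupled to carbon-carbon cleavage should be costly all the same, since the charges would be separated with no solvent around. On geometry, the forecaster expected C6-C2 to be stretched a good deal at the transition state. It expected N3-C1 to be stretched too but less advanced, since the nitrogen would be only partly transferred. The forecaster judged that breaking and making would be about evenly advanced, so it expected a central transition state.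

I turn to the calculation, geometry before energy. The saddle point shows lengths of 2.39 Å for C6-C2 and 1.75 Å for N3-C1 and 2.19 Å for C6-N3 at the transition state. I want bond orders next, and a convention goes with them: charges are IAO charges and bond orders are Wiberg bond orders in the IAO basis, at B3LYP-D3(BJ)/def2-SVP on the data set's geometries. The ring bond comes out as a C6-C2 bond order of 0.11 at the transition state, and the leaving nitrogen keeps an N3-C1 bond order of 0.56. The new contact has a C6-N3 bond order of 0.26, and the growing alkene has a C1-C2 bond order of 1.29. On how far each has come: C6-C2 stands at 89% of its change in bond order, and N3-C1 stands at 45% of its change in bond order. For the new bond, C6-N3 stands at 25% of its change in bond order. So breaking runs ahead of making, where the forecaster had expected them to be about evenly advanced. Over all three, the three forming and breaking bonds have made 53% of their change in bond order on average. The charges I check on two atoms: the calculation gives C6 with a charge of 0.13 e and C2 with a charge of -0.56 e.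

Now the height. A word on conventions: energies are given in electronic energy at B3LYP-D3/TZVP in the gas phase, unless something else is named, and a barrier is counted from the reactant as the data set optimised it on its own. The RGD1 data set gives the energies, at B3LYP-D3/TZVP; ours, on the set's geometries, are the bond orders and charges, at B3LYP-D3(BJ)/def2-SVP; the set assigned the saddle point to this reaction with a trained classifier, and it reports no path followed from it at a DFT level. The data set lists this step in the opposite direction: the side told here as the reactant is the one that it lists as the product, and the barrier told here is counted from the data set's own energies of the saddle point and of that side. The calculation gives a barrier in electronic energy at B3LYP-D3/TZVP in the gas phase (above the reactant as the data set optimised it on its own) that comes to 56.6 kcal/mol. Between the two sides it gives a reaction energy of -10.0 kcal/mol in electronic energy at B3LYP-D3/TZVP in the gas phase (between the molecules of the two sides, each as the data set optimised it on its own). For the way back it gives a 66.7 kcal/mol reverse barrier in electronic energy at B3LYP-D3/TZVP in the gas phase (above the product as the data set optimised it on its own).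

I go item by item. On the ring bond: the blind forecast of 2.25 Å for C6-C2 at the transition state came out 0.14 Å too short, which counts as a hit. On the leaving nitrogen: the forecast of 1.95 Å for N3-C1 came out 0.20 Å too long. On the position of the saddle point: the blind forecast that the transition state would be central holds: the saddle point is central. On the height: the blind forecast of 40.0 kcal/mol for the barrier in electronic energy at B3LYP-D3/TZVP in the gas phase (above the reactant as the data set optimised it on its own) came out 16.6 kcal/mol too low.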